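Which bonds, named by their atom labels, have to be made and broken in `C[C:1](C)=[NH+:3][C-:9](C)N.C[CH3:7]>>C[CH:1](C)[NH:3][C:9](C)(N)[CH2:7]C`? A carbon-carbon bond forms, a carbon-hydrogen bond forms, a carbon-hydrogen bond breaks and a carbon-nitrogen double bond becomes a single bond: this pattern the step shares with the other members of its class, steps that start from two molecules, all from a public data set, all recomputed at one level. Membership goes by the changing bonds and by which of them share an atom, not by what else the molecules bear; the largest member has 10 non-hydrogen atoms.

What sits at the reacting atoms of the first molecule, `C[C:1](C)=[NH+:3][C-:9](C)N`? C1 bears two methyl groups and is joined to N3 by a double bond. N3 bears one hydrogen and the formal positive charge, and it is joined to C9 by a single bond. C9 bears the formal negative charge, a methyl group and an amino group.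

And the second molecule? This is ethane, `C[CH3:7]`. Its carbon C7 bears a methyl group, two further hydrogens and H7.

Which atoms are joined and which are parted? C7 bonds to C9, and C9-C7 forms. H7 passes from C7 to C1: C7-H7 breaks and C1-H7 forms. C1-N3 drops to a single bond. At the saddle point the reacting atoms C1, N3, C9, C7 and H7 form a ring of five atoms.

What is new in the product, `C[CH2:7][C:9](C)(N)[NH:3][CH:1](C)C`? Neither formal charge remains. C1 now bears the former H7, and C9 now bears an ethyl group through C7.

In this class two molecules meet at the saddle point; level, geometries and harmonic frequencies: B3LYP-D3(BJ)/def2-SVP, gas phase; both barriers count from the separated molecules. No vibration is ever at rest; what all of them keep at absolute zero is the zero-point energy, and its change enters the barrier. This step's barrier: 26.6 kcal/mol in electronic energy, 25.1 kcal/mol with zero-point energy; the correction is -1.5 kcal/mol. 64 of this class's steps give a median correction of -0.9 kcal/mol; their middle four fifths span -1.6 kcal/mol to -0.2 kcal/mol; the step told here lies inside that range. On a further step of the class take 0.9 kcal/mol off the electronic barrier and keep a margin of 0.7 kcal/mol: that held in at least four of five counted steps. Here: 25.7 kcal/mol with the median correction, 25.1 kcal/mol by the calculation: 0.6 kcal/mol apart, inside the margin.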